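`Clc1ccc([C:8]#[N+:5][S-:7])cc1.Br[C:9]#[CH:4]`

A para-chlorophenyl group on C8 and a bromine atom on C9 are the substituents at the two carbons that meet in `Clc1ccc([C:8]#[N+:5][S-:7])cc1.Br[C:9]#[CH:4]>>Clc1ccc(-[c:8]2[n:5][s:7][cH:4][c:9]2Br)cc1`. As drawn, from left to right, this step is a 1,3-dipolar cycloaddition of a nitrile sulfide to an alkyne. Two molecules stand on the left. One is a chain of three heavy atoms attached to the chlorophenyl ring: C8 is triply bonded to N5 in C8-N5, and N5 holds S7 by a single bond. N5 carries a formal positive charge, and S7, bonded to N5 alone, carries a formal negative charge. The other is bromoacetylene, a two-carbon alkyne whose triple bond C9-C4 has bromine at C9 and hydrogen at C4. One neutral molecule stands on the right, with no formal charge on any atom. It holds a new five-membered ring, which runs C8, N5, S7, C4, C9 and back to C8. Two bonds form: C8-C9 joins the aryl-bearing carbon to the bromine-bearing carbon, and S7-C4 joins the sulfur to the hydrogen-bearing carbon. Reaction energies are differences between the separate, relaxed molecules of the two sides; only the level of the energy changes: the geometries are those of B3LYP-D3(BJ)/def2-SVP; electronic energies in the gas phase are used throughout. This step's reaction energy reads -83.5 kcal/mol at B3LYP-D3(BJ)/def2-SVP and -81.8 kcal/mol at B3LYP-D3(BJ)/def2-TZVP: the reaction energy shifts by +1.7 kcal/mol. For this class (396 counted steps), the shift has a median of +3.0 kcal/mol, eight of ten from +1.8 kcal/mol to +4.3 kcal/mol; this step, one of those counted, lies under that span. For a further step of this class, its reaction energy at B3LYP-D3(BJ)/def2-SVP plus 3.0 kcal/mol stands for the one at B3LYP-D3(BJ)/def2-TZVP, allowing 1.3 kcal/mol, as far as that span reaches from the median; it is the shift's spread that the margin measures: how near either level comes to the true value is another matter. Worked on this step, -83.5 kcal/mol plus 3.0 kcal/mol makes -80.5 kcal/mol; the calculation at B3LYP-D3(BJ)/def2-TZVP has -81.8 kcal/mol, a gap of 1.3 kcal/mol, inside the margin; since the margin is the span's longer side, a step beyond the end nearer the median can still lie inside it. B3LYP-D3(BJ)/def2-TZVP puts this step's reaction energy too high: on the same geometries ωB97M-V/def2-TZVP gives -90.8 kcal/mol.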